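The question is what happens, bond by bond, when the two molecules of `COC[C:5](=[O:4])[CH:8]=[C:3]=[O:9].C[C:10](C(F)(F)F)=[O:2]>>COC[C:5]1=[CH:8][C:3](=[O:9])[O:2][C@@:10](C)(C(F)(F)F)[O:4]1` react, and how high the barrier is.

In the ketene, C5 carries the methoxymethyl group and the carbonyl oxygen O4. C5 is joined to C8, which bears one hydrogen, and C8 is double-bonded to the ketene carbon C3, which also carries O9. In the ketone, C10 carries a methyl group, a trifluoromethyl group and the carbonyl oxygen O2. Two bonds must form, O4-C10 and C3-O2. In the same step C5-C8 rises to a double bond, while O4-C5, C8-C3 and C10-O2 each drop to a single bond. The drawn product holds a six-membered ring with two oxygens. As drawn, from left to right, this step is a [4+2] cycloaddition of an alpha-oxoketene with a carbonyl compound to a 1,3-dioxin-4-one.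

The forecaster reasoned that the ketene carbon C3 would be strongly electrophilic. It expected O2 to be the natural donor toward C3. The forecaster argued that O4 would turn nucleophilic only with a developing C3-O2 bond, so C3-O2 should change before O4-C10. The forecaster expected a single transition state with no separate intermediate, since the ring should close before a charge-separated form could relax. The forecaster thought that the trifluoromethyl group would weaken O2 as a nucleophile but would make C10 more electrophilic. It inferred a barrier from that balance, and it expected a central transition state.

The path comes next. Barriers are counted from the complex of the two partners; unless something else is named they are given in electronic energy, in the gas phase, at B3LYP-D3(BJ)/def2-SVP. The charges are IAO charges and the bond orders are of Wiberg's kind, in the IAO basis.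

Where does the transition state lie? The transition state lies at 46% of the stretch of the path in which the bonds change. The bonds to watch at that point are O4-C10 and C3-O2: at 46% of the stretch of the path in which the bonds change the electronic energy at B3LYP-D3(BJ)/def2-SVP in the gas phase is 4.9 kcal/mol above the complex of the two partners, with O4-C10 at 2.02 Å (bond order 0.27), C3-O2 at 2.03 Å (0.24).

How high is the barrier? The calculation gives a barrier in electronic energy above the complex of the two partners at ωB97M-V/def2-TZVP//B3LYP-D3(BJ)/def2-SVP in the gas phase that comes to 8.1 kcal/mol, and beside it a barrier in electronic energy above the complex of the two partners at B3LYP-D3(BJ)/def2-SVP in the gas phase that comes to 4.9 kcal/mol. The blind forecast of 14.0 kcal/mol for the barrier in electronic energy above the complex of the two partners at B3LYP-D3(BJ)/def2-SVP in the gas phase came out 9.1 kcal/mol too high.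

As for the position of the saddle point, the blind forecast that the transition state would be central does not hold: judged by how far the bond changes have come at the transition state, 26% on average (under 40% early, over 60% late), the transition state is early; the per cent of the stretch says where it lies on the way, which is another measure.

Do O4-C10 and C3-O2 change together or one after the other? The blind forecast that C3-O2 would change before O4-C10 along the path does not hold: along the path O4-C10 and C3-O2 change together. O4-C10 and C3-O2 are about equally far along at the transition state. The blind forecast that the path would run in one stage holds: the path has a single stage.

Then, for O4-C10 and C3-O2 again, at 74% of the stretch of the path in which the bonds change the electronic energy at B3LYP-D3(BJ)/def2-SVP in the gas phase is 2.0 kcal/mol below the complex of the two partners, with O4-C10 at 1.72 Å (bond order 0.61), C3-O2 at 1.70 Å (0.58). At 74% of that stretch the path is not yet at its end: the energy there lies 19.5 kcal/mol above the minimum at the product end of the path. The step as a whole has a reaction energy in electronic energy between the minima at the two ends of the path at B3LYP-D3(BJ)/def2-SVP in the gas phase that comes to -21.5 kcal/mol.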